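I begin where the forecaster began. It could see the structures, the bonds that change, the level, the medium and what was asked. It could see no number of the calculation. I take the same starting point.

The reaction as drawn is `COCc1ccc[n:7]c1.C1CC1[CH2:3][Cl:4]>>COCc1ccc[n+:7]([CH2:3]C2CC2)c1.[Cl-:4]`.

The step drawn here, read from left to right, is a Menshutkin-type alkylation of an azine at nitrogen by an alkyl halide.

Partner A is `COCc1ccc[n:7]c1`, which bears N7, and partner B is `[Cl:4][CH2:3]C1CC1`, which bears C3 and Cl4.

I read the structures now. Partner A is a six-membered ring with N7 in it. A methoxymethyl group sits on the ring carbon next but one to N7. Partner B is a three-membered carbon ring carrying a methylene group. C3 is that methylene carbon, and Cl4 is bonded to it. On the left N7 carries no formal charge. On the right N7 carries a formal positive charge, and Cl4 stands alone as chloride. N7-C3 forms. C3-Cl4 breaks. Those are the two changes I keep my eye on.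

Next I follow the forecaster's reasoning, one step at a time. The forecaster reasoned that N7 would attack C3 from the side opposite Cl4. It expected a pyridine nitrogen to be a moderate nucleophile. The forecaster thought the methoxymethyl group would hardly alter N7. It judged that C3 would pay a modest penalty for the ring beside it. It thought the ring should lend slight help to positive character at C3. It reasoned that chloride would be a reasonable leaving group but should not be an excellent one. It guessed one figure for the barrier. The forecaster argued that the ions would lie above the neutral molecules in electronic energy, even in the continuum. It concluded that the transition state would be late. It expected C3-Cl4 to be stretched beyond its normal length. It expected N7-C3 to be still long at that point. It guessed a length for each of the two.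

I turn to the calculation now. I fix the ground rules once: energies are given in electronic energy at ωB97X-D/def2-TZVP//B3LYP-D3(BJ)/ma-def2-SVP (with p functions on hydrogen) in a conductor-like polarizable continuum model of acetonitrile, unless something else is named, and a barrier is counted from the separated molecules; the geometries were optimised in that medium too.

What does the path look like? The path has a single stage, and its saddle point has a single imaginary frequency of 287i cm-1.

I need the two ends of the step next. They are separated by a reaction energy in electronic energy between the separate, relaxed molecules of the two sides at ωB97X-D/def2-TZVP//B3LYP-D3(BJ)/ma-def2-SVP (with p functions on hydrogen) in a conductor-like polarizable continuum model of acetonitrile that comes to -15.7 kcal/mol. The forecast that the ions would lie above the neutral molecules does not hold at this level: the ions lie below them.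

Now the climb. One value is a barrier in electronic energy above the separated molecules at B3LYP-D3(BJ)/ma-def2-SVP (with p functions on hydrogen) in a conductor-like polarizable continuum model of acetonitrile that comes to 10.0 kcal/mol.

The other value is a barrier in electronic energy above the separated molecules at ωB97X-D/def2-TZVP//B3LYP-D3(BJ)/ma-def2-SVP (with p functions on hydrogen) in a conductor-like polarizable continuum model of acetonitrile that comes to 18.2 kcal/mol.

The blind forecast of 27.0 kcal/mol for the barrier in electronic energy above the separated molecules at ωB97X-D/def2-TZVP//B3LYP-D3(BJ)/ma-def2-SVP (with p functions on hydrogen) in a conductor-like polarizable continuum model of acetonitrile was 8.8 kcal/mol too high.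

On to the geometry, with the breaking bond taken up now. The reactant has C3-Cl4 measuring 1.85 Å at the reactant end of the path. The optimised structure of the transition state has C3-Cl4 measuring 2.42 Å at the transition state. The forecast of 2.45 Å for C3-Cl4 was 0.03 Å too long, which counts as a hit.

Then the forming bond. The product has N7-C3 measuring 1.49 Å at the product end of the path. The transition state has N7-C3 measuring 2.36 Å at the transition state. The forecast of 2.05 Å for N7-C3 was 0.31 Å too short.

The line of attack shows an angle N7-C3-Cl4 of 156° at the transition state. I also look at the motion across the saddle point. Of the stretching of the two forming and breaking bonds in the imaginary mode, N7-C3 makes up 44%.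

What does it cost to bring the two molecules into shape? The electronic distortion energy of partner A at B3LYP-D3(BJ)/ma-def2-SVP (with p functions on hydrogen) in a conductor-like polarizable continuum model of acetonitrile, 0.3 kcal/mol, is smaller than that of partner B, 16.6 kcal/mol. Against that cost I set an electronic interaction energy of -7.0 kcal/mol between the two distorted partners at the transition state at B3LYP-D3(BJ)/ma-def2-SVP (with p functions on hydrogen) in a conductor-like polarizable continuum model of acetonitrile.

I check the frontier orbitals too. The gap from the HOMO of partner B to the LUMO of partner A at B3LYP-D3(BJ)/ma-def2-SVP (with p functions on hydrogen), 6.8 eV, is smaller than the gap from the HOMO of partner A to the LUMO of partner B at B3LYP-D3(BJ)/ma-def2-SVP (with p functions on hydrogen), 7.2 eV.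

Now the electrons. Charges are IAO charges and bond orders are Wiberg bond orders in the IAO basis, at B3LYP-D3(BJ)/ma-def2-SVP (with p functions on hydrogen). Cl4 carries -0.20 e on Cl4 at the reactant end of the path and then -0.69 e on Cl4 at the transition state. C3 carries -0.19 e on C3 at the reactant end of the path and then -0.05 e on C3 at the transition state. N7 carries -0.33 e on N7 at the reactant end of the path and then -0.23 e on N7 at the transition state.

One question remains: how far have the bonds come? The calculation has an N7-C3 bond order of 0.21 and a C3-Cl4 bond order of 0.41. Bond by bond, N7-C3 has covered 23% of the way to its product bond order, and C3-Cl4 has covered 56% of the way to its product bond order. On average the two forming and breaking bonds stand at 39% of their change in bond order. The blind forecast that the transition state would be late does not hold: the transition state is early.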